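`O=C(C(F)(F)F)[C:13]1=[CH:1][CH2:9][CH2:6][CH:5]=[CH:3]1.O=C1OC(=O)[CH:8]=[CH:4]1`

What sits at the reacting atoms? C9 and C6 are neighbouring methylene carbons of a six-membered ring, and each bears two hydrogens and no other group. C4 and C8 are the two alkene carbons of a five-membered ring. Each bears one hydrogen and is bonded to a ring carbonyl carbon, and a ring oxygen joins the two carbonyl carbons. A trifluoroacetyl group stands on the ring carbon C13, and C1 lies between C13 and C9.

What is drawn? The reaction reads `O=C(C(F)(F)F)[C:13]1=[CH:1][CH2:9][CH2:6][CH:5]=[CH:3]1.O=C1OC(=O)[CH:8]=[CH:4]1>>O=C(C(F)(F)F)[c:13]1[cH:1][cH:9][cH:6][cH:5][cH:3]1.O=C1OC(=O)[CH2:8][CH2:4]1`.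

The step drawn here, read from left to right, is a transfer of two hydrogens from a dihydroarene to an alkene, drawn as one step.

Which molecule plays which part? The trifluoromethyl ketone with the six-membered ring is the dihydroarene. Its double bonds C13-C1 and C5-C3 are joined through a ring single bond. Its methylene carbons hold the two hydrogens that are transferred: H9 on C9 and H6 on C6. The five-membered cyclic anhydride is the alkene, and C4-C8 is its one carbon-carbon double bond.

Which bonds change at the hydrogens? H9-C9 breaks and C6-H6 breaks. H9-C4 forms and H6-C8 forms, so each alkene carbon receives one hydrogen. C4-C8 drops to a single bond.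

What is new in the products? In the six-membered ring, C9-C6, C9-C1 and C6-C5 gain double-bond character, and the ring is now a benzene ring with the trifluoroacetyl group on C13 and one hydrogen each on C9 and C6. The anhydride ring is now saturated, and C4 and C8 each bear two hydrogens.

B3LYP-D3(BJ)/def2-SVP, gas phase, for energies, geometries and harmonic frequencies alike; in this class two molecules meet at the saddle point, and both barriers count from the separated molecules.

The energy that vibrations keep at absolute zero, the zero-point energy, differs between starting point and saddle point: that difference is added.

A correction of -3.6 kcal/mol leads from 18.2 kcal/mol in electronic energy to 14.6 kcal/mol with zero-point energy.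

Over 33 counted reactions of the class: a median of -3.2 kcal/mol, -3.5 kcal/mol to -2.4 kcal/mol for four in five.

Among these reactions a correction of -3.2 kcal/mol brought the electronic barrier to the one with zero-point energy, within a margin of 0.8 kcal/mol, in at least four cases in five.

For this reaction the median correction gives 15.0 kcal/mol, the computed barrier 14.6 kcal/mol: a gap of 0.4 kcal/mol, inside the margin. This step's electronic barrier is better taken from ωB97M-V/def2-TZVP, which on the same geometries gives 30.1 kcal/mol.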